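Both paths start from the same two molecules and lead to a ring of five atoms with nitrogen in it. One molecule, `C/[N+:4]([CH2-:5])=[CH:8]/c1ccc([N+](=O)[O-])cc1`, has a positively charged nitrogen, N4, that bears a methyl group and two further carbons: C5, a methylene end with a formal negative charge, and C8, doubly bonded to N4 and holding the nitrophenyl group. The other molecule, `FC(F)(F)[C:1]#[CH:9]`, is a terminal alkyne: C9 bears a hydrogen, and C1 bears the trifluoromethyl group. Each of the two ends, C5 and C8, has to bond to one alkyne carbon, and there are two ways of pairing them.

On the path named substituted carbon at substituted carbon, `C/[N+:4]([CH2-:5])=[CH:8]/c1ccc([N+](=O)[O-])cc1.FC(F)(F)[C:1]#[CH:9]>>C[N:4]1[CH2:5][CH:9]=[C:1](C(F)(F)F)[C@@H:8]1c1ccc([N+](=O)[O-])cc1`, C8-C1 and C5-C9 form. The carbon with the nitrophenyl group is then bonded to the carbon with the trifluoromethyl group. On the path named substituted carbon at unsubstituted carbon, `C/[N+:4]([CH2-:5])=[CH:8]/c1ccc([N+](=O)[O-])cc1.FC(F)(F)[C:1]#[CH:9]>>C[N:4]1[CH2:5][C:1](C(F)(F)F)=[CH:9][C@H:8]1c1ccc([N+](=O)[O-])cc1`, C8-C9 and C5-C1 form, and the trifluoromethyl group stands on the ring carbon next to C5. In either product the triple bond C1-C9 has become a double bond, and the double bond N4-C8 has become a single bond. The methyl group on N4 and the nitrophenyl group stay on their atoms in both products, and the two rings differ only in the place of the trifluoromethyl group.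

Several questions are open. How far has each new bond come at each transition state? Within one path, do the two new bonds stand level? What charges do the two alkyne carbons carry, and do they change when the pairing is swapped? How high does each transition state stand, and how do the two products compare?

For the progress of the bonds and for the charges, bond orders are Wiberg bond orders in the IAO basis and charges are IAO charges, at B3LYP-D3(BJ)/def2-SVP. Take the substituted carbon at substituted carbon path. In its optimised saddle point, C8-C1 has made 16% of its change in bond order at the transition state of the substituted carbon at substituted carbon path, and C5-C9 has made 21% of its change in bond order. The two alkyne carbons appear in this structure as C1 with a charge of -0.14 e and C9 with a charge of -0.19 e.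

Now the other pairing. Here C8-C9 has made 16% of its change in bond order at the transition state of the substituted carbon at unsubstituted carbon path, and C5-C1 has made 18% of its change in bond order. Do these two bonds stand level? At the transition state of the substituted carbon at unsubstituted carbon path, C5-C1 and C8-C9 are about equally far along. The alkyne carbons on this path appear as C9 with a charge of -0.18 e at the transition state of the substituted carbon at unsubstituted carbon path and C1 with a charge of -0.13 e. For the two carbons bonded to N4, the two paths are about the same in the charge on C8 and the charge on C5, all at the transition state.

Where do the saddle points stand along the way from the starting molecules to the rings? In the calculation, the transition state is early in both paths.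

That leaves the energies of the two transition states. The level is ωB97M-V/def2-TZVP//B3LYP-D3(BJ)/def2-SVP in the gas phase and the energies are given in electronic energy, unless something else is named; a barrier is counted from the separated molecules. Set side by side, going from the substituted carbon at unsubstituted carbon path to the substituted carbon at substituted carbon path raises the barrier in electronic energy above the separated molecules at ωB97M-V/def2-TZVP//B3LYP-D3(BJ)/def2-SVP in the gas phase by 1.2 kcal/mol, from -3.4 kcal/mol to -2.2 kcal/mol. With this gap in view, the substituted carbon at unsubstituted carbon path is favoured over the substituted carbon at substituted carbon path, of the paths computed.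

What of the two ring products? They carry the same atoms and differ in the place of one group, and the reaction energy in electronic energy between the separate, relaxed molecules of the two sides at ωB97M-V/def2-TZVP//B3LYP-D3(BJ)/def2-SVP in the gas phase on the substituted carbon at unsubstituted carbon path, -90.8 kcal/mol, and that on the substituted carbon at substituted carbon path, -91.1 kcal/mol, are about the same.

One comparison of the barriers remains, and in it the barrier in electronic energy above the separated molecules at B3LYP-D3(BJ)/def2-SVP in the gas phase on the substituted carbon at unsubstituted carbon path, -5.2 kcal/mol, and that on the substituted carbon at substituted carbon path, -4.3 kcal/mol, are about the same.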